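The nitrogen chain of `C/[N:7]=[N+:2](\C)[N-:5]c1cccc(Cl)c1` carries a methyl group on N7, a second methyl group on N2 and a chlorophenyl ring on N5, with the chlorine meta to the ring carbon bonded to N5. N7 is joined to N2 by a double bond and N2 to N5 by a single bond; the formal plus charge stands on N2 and the formal minus charge on N5. The other reactant, `FC(F)(F)[C:4]#[CH:6]`, has a carbon-carbon triple bond, with a trifluoromethyl group on C4 and a hydrogen on C6. Neither the chlorine nor the fluorines stand on a reacting atom: the trifluoromethyl carbon is attached to C4, and the ring carbon to N5. The two ends of the triple bond differ, so two orientations of the reactants can be drawn. The product `C[N:7]1[N:2](C)[N:5](c2cccc(Cl)c2)[C:4](C(F)(F)F)=[CH:6]1` shows which one this step takes: N7 is bonded to C6 and N5 to C4. The nitrogen with the chlorophenyl ring therefore stands next to the carbon with the trifluoromethyl group, and the methyl-bearing N7 stands next to the carbon with the hydrogen. Two bonds form, N7-C6 and N5-C4, and the product has a ring of five atoms, running N7, N2, N5, C4, C6. The formal charges of the chain are absent from the product, where each of the three nitrogens has three single bonds. At the saddle point the reacting atoms form a ring of five atoms. What remains to be asked is how high the barrier to this ring closure is.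

Energies are electronic, at B3LYP-D3(BJ)/def2-SVP; the barrier is counted from the complex of the two partners; each number in a solvent rests on single points at the gas-phase geometries and is set against the gas phase; 0.5 kcal/mol or less counts as about the same. The calculation gives a barrier of 16.2 kcal/mol in the gas phase. In the conductor-like model acetonitrile lowers the barrier by 0.4 kcal/mol and toluene lowers it by 0.1 kcal/mol: both count as about the same as in the gas phase. In SMD acetonitrile lowers the barrier by 0.6 kcal/mol and toluene lowers it by 0.5 kcal/mol: the second counts as about the same as in the gas phase. For each solvent the two continuum models, the conductor-like one and SMD, give barriers within 0.5 kcal/mol of each other. By charge is meant the IAO charge. The labelled atoms are the three chain nitrogens N7, N2 and N5 and the two carbons C4 and C6 of the triple bond; at them N7-C6 and N5-C4 form, N7-N2 drops to a single bond, C6-C4 drops to a double bond, and N2-N5 is drawn as a single bond on both sides. The labelled atoms bear 0.19 e less charge, whatever its sign, at the transition state than at the reactant end of the path. In every 100 steps computed alike whose labelled atoms bear over 0.10 e less charge, signs aside, at the transition state, acetonitrile in the conductor-like model lowers the barrier in 31, raises it in 33 and leaves it about the same in 36: this step belongs to the 36 with about the same barrier; in SMD acetonitrile lowers this step's barrier.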